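`CS[C:6]1=[C:7](C)[C@:4]2(F)[C:11](=O)[O:8][C@H:2]1[CH:9]=[CH:5]2>>O=[C:11]=[O:8].CS[c:6]1[cH:2][cH:9][cH:5][c:4](F)[c:7]1C`

`C[C:7]1=[C:6](c2ccccc2)[C@@H:2]2[O:8][C:11](=O)[C@@:4]1(F)[CH:5]=[CH:9]2>>O=[C:11]=[O:8].C[c:7]1[c:4](F)[cH:5][cH:9][cH:2][c:6]1-c1ccccc1`

Taken from left to right as drawn, the one reaction is a retro-Diels-Alder loss of carbon dioxide from the bicyclic adduct of a 2-pyrone and an alkyne and so is the other.

Both the methylthio member and the phenyl member start from the same bridged frame: a six-membered carbon ring of C2, C6, C7, C4, C5 and C9, spanned between C2 and C4 by a lactone bridge made of C11, its carbonyl oxygen and O8. C4 carries fluorine, C7 carries a methyl group, and the ring has two double bonds, C7-C6 and C5-C9. On the right-hand side each member has two molecules: carbon dioxide and a substituted benzene. Two bonds are gone: C4-C11 and C2-O8. That takes the bridge out whole, and O8-C11 rises to a double bond in carbon dioxide. No new bond joins two atoms that were apart on the left-hand side: the six ring carbons keep their neighbours. Inside that ring, C4-C5, C4-C7, C9-C2 and C2-C6 gain double-bond character, and C5-C9 and C7-C6 give up theirs. The one change between the members is the group on C6: a methylthio group in the methylthio member, a phenyl group in the phenyl member. C6 is a ring carbon whose own ring bonds change, and it stands next to C2, the atom that loses O8. C4, the atom that loses C11, is two ring bonds away from C6. On the right-hand side the group is on C6 of the benzene ring, between C2 and C7.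

A reaction energy is, for both members, the difference between the separate, relaxed molecules of the two sides, left-hand side subtracted from right-hand side; a difference of 1.0 kcal/mol or less is too close to call; above that, the lower reaction energy is the more negative or less positive one; in the solvent model no structure is relaxed again: reactants and products stand as optimised in the gas phase; neither the kind of energy nor the level changes: each number is an electronic reaction energy at B3LYP-D3(BJ)/def2-SVP.

For the reaction energy in the gas phase the calculation returns -48.4 kcal/mol for the methylthio member and -46.9 kcal/mol for the phenyl member: a difference of 1.5 kcal/mol, and the methylthio member lies lower.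

Taken in a conductor-like polarizable continuum model of acetonitrile, the reaction energy is -45.7 kcal/mol in the methylthio member's case and -43.6 kcal/mol in the phenyl member's: the methylthio member is lower in reaction energy by 2.1 kcal/mol.

On paper, the phenyl member's reaction forwards and the methylthio member's backwards add up to an exchange, whose energy is the phenyl member's reaction energy less the methylthio member's.

On going from the gas phase to the conductor-like model of acetonitrile the reaction energy of the methylthio member shifts by +2.7 kcal/mol, the one of the phenyl member by +3.3 kcal/mol; the difference was +1.5 kcal/mol and becomes +2.1 kcal/mol: a change of 0.6 kcal/mol.

In this class, where 326 pairs of 245 reactions are counted, 0.3 kcal/mol is the median size of a difference's change, 3.1 kcal/mol that of a reaction energy's shift; in eight pairs out of ten the change is 0.5 kcal/mol or less; 247 pairs can be ranked in the gas phase, and in the conductor-like model of acetonitrile the ranking is unchanged in 234, reversed in none and lost, as too close, in 13; that count includes this pair.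

On a further pair from this class, the difference in the conductor-like model of acetonitrile can be put equal to the one in the gas phase, a rule that is off by 0.5 kcal/mol or less eight times out of ten; in 234 of the 247 ranked pairs the lower member stays the same; the 0.3 kcal/mol of a difference compares with 3.1 kcal/mol for a reaction energy on its own: at least double; what is measured is the change of medium, not the error of the continuum model.

This pair: a change of 0.6 kcal/mol in the difference, outside the 0.5 kcal/mol that covers eight pairs in ten; and the methylthio member keeps the lower reaction energy from the gas phase to the conductor-like model of acetonitrile.

How often such an estimate holds was counted on some computed cases of the class; for further cases it may hold less often.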